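Two bonds have to be made in `O=C1CC[N+:1](=[CH2:7])[N-:2]1.CC(=O)[C:5](C)=[CH2:6]>>CC(=O)[C@:5]1(C)[CH2:7][N:1]2CCC(=O)[N:2]2[CH2:6]1`: C7-C5 and N2-C6. As drawn, no bond breaks outright. C7-N1 drops to a single bond and C5-C6 drops to a single bond, each of them a double bond on the left of the arrow. As drawn, from left to right, this step is a 1,3-dipolar cycloaddition of an azomethine imine to an alkene.

Now the left side, atom by atom. The ring partner is five-membered: a carbonyl carbon, two methylene carbons, then N1 and N2, with N2 bonded back to the carbonyl carbon. N1 has the formal plus charge and carries the methylene carbon C7 outside the ring; N2 has the formal minus charge. The other molecule is an alkene with a methylene end, C6, while C5 carries a methyl group and an acetyl group. The pairing as drawn is C7 with C5, the carbon bearing both groups, and N2 with C6, the methylene end. On the right, neither nitrogen has a formal charge, C5 has four carbon neighbours, and a new five-membered ring runs through C5, C7, N1, N2 and C6, sharing both nitrogens with the old ring.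

The geometry work was done at B3LYP-D3(BJ)/def2-SVP: the saddle point and the minima on both sides were optimised there, and every other level in these notes is a single point on those geometries. The saddle point has the exo shape, and in it the acetyl carbonyl group is s-trans to the reacting C5-C6 double bond. Open questions for later: how high does this saddle point stand above the separated molecules? How far apart do the levels put that number? And what is the reaction energy at each level? What follows is electronic energy at B3LYP-D3(BJ)/def2-SVP in the gas phase, with each barrier counted from the separated molecules, wherever nothing else is named.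

Shifts before barriers, one single point at a time. Start with the one that stands alone in its functional: from B3LYP-D3(BJ)/def2-SVP to M06-2X/def2-TZVP//B3LYP-D3(BJ)/def2-SVP the barrier, counted from the separated molecules, rises by 5.3 kcal/mol; both barriers are in electronic energy in the gas phase. Then two single points share a functional and differ in basis set. For the first of them, from B3LYP-D3(BJ)/def2-SVP to PBE0-D3(BJ)/def2-SVP//B3LYP-D3(BJ)/def2-SVP the barrier, counted from the separated molecules, falls by 2.1 kcal/mol; both barriers are in electronic energy in the gas phase. For the second, from B3LYP-D3(BJ)/def2-SVP to PBE0-D3(BJ)/def2-TZVP//B3LYP-D3(BJ)/def2-SVP the barrier, counted from the separated molecules, rises by 2.0 kcal/mol; both barriers are in electronic energy in the gas phase. The remaining two also share a functional and differ in basis set. For the first of these, from B3LYP-D3(BJ)/def2-SVP to ωB97X-D/6-311+G(d,p)//B3LYP-D3(BJ)/def2-SVP the barrier, counted from the separated molecules, rises by 3.3 kcal/mol; both barriers are in electronic energy in the gas phase. For the second, from B3LYP-D3(BJ)/def2-SVP to ωB97X-D/def2-TZVP//B3LYP-D3(BJ)/def2-SVP the barrier, counted from the separated molecules, rises by 5.9 kcal/mol; both barriers are in electronic energy in the gas phase.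

Now the barriers themselves, in the order used for the shifts. One set of structures, the saddle point and the minima on both sides as optimised at B3LYP-D3(BJ)/def2-SVP, gives a barrier in electronic energy above the separated molecules in the gas phase of 4.5 kcal/mol at B3LYP-D3(BJ)/def2-SVP, 9.8 kcal/mol at M06-2X/def2-TZVP, 2.4 kcal/mol at PBE0-D3(BJ)/def2-SVP, 6.5 kcal/mol at PBE0-D3(BJ)/def2-TZVP, 7.8 kcal/mol at ωB97X-D/6-311+G(d,p) and 10.4 kcal/mol at ωB97X-D/def2-TZVP.

Now the reaction energies, in that order again. The calculation assigns the step a -39.1 kcal/mol reaction energy at B3LYP-D3(BJ)/def2-SVP in the gas phase, in electronic energy, between the separate, relaxed molecules of the two sides. Next stands a -40.1 kcal/mol reaction energy at M06-2X/def2-TZVP//B3LYP-D3(BJ)/def2-SVP in the gas phase, in electronic energy, between the separate, relaxed molecules of the two sides. The pair that shares a functional has a -48.5 kcal/mol reaction energy at PBE0-D3(BJ)/def2-SVP//B3LYP-D3(BJ)/def2-SVP in the gas phase, in electronic energy, between the separate, relaxed molecules of the two sides for its first member and a -41.6 kcal/mol reaction energy at PBE0-D3(BJ)/def2-TZVP//B3LYP-D3(BJ)/def2-SVP in the gas phase, in electronic energy, between the separate, relaxed molecules of the two sides for its second. The remaining pair has a -44.1 kcal/mol reaction energy at ωB97X-D/6-311+G(d,p)//B3LYP-D3(BJ)/def2-SVP in the gas phase, in electronic energy, between the separate, relaxed molecules of the two sides and a -41.2 kcal/mol reaction energy at ωB97X-D/def2-TZVP//B3LYP-D3(BJ)/def2-SVP in the gas phase, in electronic energy, between the separate, relaxed molecules of the two sides.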